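`C[C@:9]1([C:7](=O)c2ccc(Br)cc2)[CH:8]=[CH:4][CH:3]=[CH:6]1`

C7-C8 forms and C7-C9 breaks, and the drawn reaction places both: `C[C@:9]1([C:7](=O)c2ccc(Br)cc2)[CH:8]=[CH:4][CH:3]=[CH:6]1>>C[C:9]1=[CH:6][CH:3]=[CH:4][C@@H:8]1[C:7](=O)c1ccc(Br)cc1`. As drawn, from left to right, this step is a [1,5]-sigmatropic shift of an acyl group around a cyclopentadiene ring. The reactant is a ketone. Its carbonyl carbon, C7, carries the carbonyl oxygen and a benzene ring with a bromine para to the carbonyl, and its third bond runs to C9 of a five-membered carbon ring. That ring runs C9, C8, C4, C3, C6 and back to C9. C9 is the one saturated ring atom: it bears a methyl group and the acyl group, has no hydrogen, and is not a stereocentre, despite the mark in the drawing. The other four ring atoms each bear one hydrogen and form the diene, with double bonds C8-C4 and C3-C6 joined through the single bond C4-C3. C8 and C6 are the two ring neighbours of C9, and the new bond goes to C8. In this step C7-C9 breaks and C7-C8 forms, and the acyl group stays whole. Inside the ring, C8-C4 drops to a single bond, C3-C6 drops to a single bond, C4-C3 rises to a double bond and C9-C6 rises to a double bond. No hydrogen changes its atom. The product is again a cyclopentadiene, now with C8 as its saturated ring atom: C8 bears the acyl group and its hydrogen and is the new stereocentre, and C9 keeps the methyl group and now stands in a ring double bond. On geometries from B3LYP-D3(BJ)/def2-SVP throughout: electronic energies in the gas phase, with barriers from the reactant at its lowest located minimum. -0.2 kcal/mol: by so much this step's barrier moves from B3LYP/def2-SVP, 21.2 kcal/mol, to B3LYP-D3(BJ)/def2-SVP, 21.0 kcal/mol. The class's own record, 136 steps computed alike: a median move of +0.4 kcal/mol, eight of ten from -0.3 kcal/mol to +1.2 kcal/mol: this step lies inside that span. The class's median move, +0.4 kcal/mol, is small: what counts on a next step of this class computed alike is the allowance: the barrier at B3LYP/def2-SVP with the median added came within 0.8 kcal/mol of the barrier at B3LYP-D3(BJ)/def2-SVP in eight of ten or more of these steps. This step's own sum, 21.6 kcal/mol, misses its barrier at B3LYP-D3(BJ)/def2-SVP by 0.6 kcal/mol: within the allowance; with nothing added the two barriers lie 0.2 kcal/mol apart; this step is one of the 136 steps counted.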